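`FC(F)(F)[S@:5]([S:8][CH3:9])=[O:7]>>[CH2:9]=[S:8].FC(F)(F)[S:5][OH:7]`

`N#C[S@:5]([S:8][CH3:9])=[O:7]>>[CH2:9]=[S:8].N#C[S:5][OH:7]`

Each of the two reactions drawn here, read from left to right, is a syn elimination of a thiosulfinate over five centres, giving a thiocarbonyl compound and a sulfenic acid.

The trifluoromethyl member and the cyano member share one skeleton: a methyl group, with carbon C9, sits on S8, and S8 is joined to S5, which carries the oxygen O7. In both, H9 passes from C9 to O7: the H9-O7 bond forms, while H9-C9 and S8-S5 break. In the same step C9-S8 rises to a double bond and S5-O7 drops to a single bond. H9, C9, S8, S5 and O7 make up the ring of five atoms at the transition state. One group differs: the trifluoromethyl member has a trifluoromethyl group on S5, and the cyano member has a cyano group there, each bound through its carbon. This group stands directly on an atom that has a bond breaking. The products are one thiocarbonyl compound, with C9 double-bonded to S8, common to both members, and a sulfenic acid in which S5 bears the varied group and O7, with the former H9 on O7.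

All barriers here are electronic energies from one level, B3LYP-D3(BJ)/def2-SVP; the two barriers have the same kind of zero: the reactant at its lowest located minimum; two barriers that lie 1.0 kcal/mol or less apart count as too close to call; the geometries come from the gas phase for both media.

The barriers in the gas phase are 17.9 kcal/mol for the trifluoromethyl member and 15.8 kcal/mol for the cyano member, a gap of 2.1 kcal/mol with the cyano member as the lower.

For the trifluoromethyl member the barrier in a conductor-like polarizable continuum model of toluene is 18.5 kcal/mol, for the cyano member it is 16.3 kcal/mol; between the two lies a gap of 2.2 kcal/mol, the cyano member being the lower.

Between the gas phase and the conductor-like model of toluene the two barriers move by +0.6 kcal/mol (the trifluoromethyl member) and +0.5 kcal/mol (the cyano member): the gap (the cyano member's barrier less the trifluoromethyl member's) goes from -2.1 kcal/mol to -2.2 kcal/mol and so moves by 0.1 kcal/mol.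

Over 79 counted pairs, made of 61 reactions of this class, a barrier's move has a median size of 0.5 kcal/mol, a gap's move one of 0.2 kcal/mol, and eight of ten gaps move by no more than 0.4 kcal/mol; 40 of the pairs have a gap that is called in the gas phase: in the conductor-like model of toluene the order is kept in 36 of these, turned round in none and too close to call in 4; this pair is one of those counted.

Should a further pair of this class come up, the gap in the gas phase stands for the gap in the conductor-like model of toluene, give or take 0.4 kcal/mol in eight cases of ten; a barrier by itself moves by 0.5 kcal/mol in the median, at least twice as far as a gap (0.2 kcal/mol); the 0.4 kcal/mol comes from the spread of the gaps' moves and says nothing of the error of the continuum model.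

For this pair the gap's move is 0.1 kcal/mol: within the 0.4 kcal/mol that covers eight cases of ten; the cyano member has the lower barrier in the gas phase and in the conductor-like model of toluene alike: the order holds.

How often such an estimate holds was counted on some computed cases of the class; for further cases it may hold less often.

The def2-SVP basis is too small for the bonds of oxidised sulfur. The gas-phase barriers are better taken from ωB97M-V/def2-TZVP, which on the same geometries gives 29.4 kcal/mol for the trifluoromethyl member and 28.7 kcal/mol for the cyano member. By those values the two barriers are too close to rank. In toluene, by the same solvent shifts as above, they become 30.0 kcal/mol for the trifluoromethyl member and 29.2 kcal/mol for the cyano member, so there the two barriers are too close to rank.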